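`C[Si](C)(C)/[CH:5]=[CH:3]/[CH2:9][B:6](Cl)Cl>>C[Si](C)(C)[C@H:5]([CH:3]=[CH2:9])[B:6](Cl)Cl`

`CC(C)O/[CH:5]=[CH:3]/[CH2:9][B:6](Cl)Cl>>CC(C)O[C@@H:5]([CH:3]=[CH2:9])[B:6](Cl)Cl`

Each of the two reactions drawn here, read from left to right, is a 1,3-borotropic shift of an allylboron compound.

The two structures differ in one group, the substituent on C5: a trimethylsilyl group, bonded to C5 through silicon, in the trimethylsilyl member, and an isopropoxy group, bonded to C5 through oxygen, in the isopropoxy member. The rest of the reactant is common to both. Each reactant has a chain of three carbons, with a double bond between C5 and C3 and a methylene carbon, C9, at the other end. C9 carries the boron atom B6, and B6 carries two chlorine atoms. In both members the bond B6-C5 forms and the bond B6-C9 breaks. C3-C5 drops to a single bond, and C9-C3 rises to a double bond. The changed group stands directly on a reacting atom: C5 gains the bond to boron, and the group stays bonded to C5 in the product. Each product is an isomer of its reactant. In it, C5 bears one hydrogen, the changed group, the dichloroboryl unit and a vinyl group made up of C3 and C9, with C9 as the terminal methylene carbon.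

Either member's barrier starts from the reactant at its lowest located minimum; two barriers that lie 1.0 kcal/mol or less apart count as too close to call; every barrier below is an electronic energy at B3LYP-D3(BJ)/def2-SVP; each structure is the one optimised in the gas phase, and the solvent model is laid on it by a single point.

For the trimethylsilyl member the barrier in the gas phase is 21.2 kcal/mol, for the isopropoxy member it is 29.4 kcal/mol, a gap of 8.2 kcal/mol with the trimethylsilyl member as the lower.

In a conductor-like polarizable continuum model of acetonitrile the barrier is 18.4 kcal/mol for the trimethylsilyl member and 27.0 kcal/mol for the isopropoxy member: the two lie 8.6 kcal/mol apart, and the trimethylsilyl member has the lower barrier.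

With the change of medium the trimethylsilyl member's barrier moves by -2.8 kcal/mol and the isopropoxy member's by -2.4 kcal/mol; the gap, the isopropoxy member's barrier less the trimethylsilyl member's, goes from +8.2 kcal/mol to +8.6 kcal/mol: a move of 0.4 kcal/mol.

Among 90 counted pairs that 91 reactions of the class form, the same change of medium moves a barrier by 0.5 kcal/mol in the median and a pair's gap by 0.2 kcal/mol, sizes without sign; eight of ten gaps move by 0.4 kcal/mol or less; counted over the 56 pairs whose gap is called in the gas phase: the same order in the conductor-like model of acetonitrile in 54, the other order in none, too close to call in 2; this pair is among those counted.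

If a further pair of this class is in question, take the gap in the gas phase as the estimate of the gap in the conductor-like model of acetonitrile, usually to within 0.4 kcal/mol; a barrier by itself moves by 0.5 kcal/mol in the median, at least twice as far as a gap (0.2 kcal/mol); how true the continuum model is lies outside these numbers.

This pair's own move of the gap, 0.4 kcal/mol, lies within the 0.4 kcal/mol of eight in ten; the pair's order holds: the trimethylsilyl member has the lower barrier in the gas phase and in the conductor-like model of acetonitrile.

How often such an estimate holds was counted on some computed cases of the class; for further cases it may hold less often.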